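The forecaster had very little in front of it in this case: the two structures, the bonds that change, the level, the medium and the question put. It saw no number of the calculation, neither an energy nor a length, neither a charge nor a bond order. The reaction as drawn is `COC(=O)C[N+:8](=[CH2:4])[O-:5].N#C/[CH:9]=[CH:6]/C#N>>COC(=O)C[N:8]1[CH2:4][C@@H:9](C#N)[C@H:6](C#N)[O:5]1`.

The step drawn here, read from left to right, is a 1,3-dipolar cycloaddition of a nitrone to an alkene.

Partner A is `[CH2:4]=[N+:8]([O-:5])CC(=O)OC`, which bears C4, O5 and N8, and partner B is `N#C/[CH:9]=[CH:6]/C#N`, which bears C6 and C9.

What can be read off the drawing is this. In partner A, N8 bears a formal positive charge and is double-bonded to the methylene end C4. It is also bonded to O5, which bears a formal negative charge, and to a methylene carbon that leads to the methyl ester group. In partner B, C9 and C6 are joined by a double bond, and each of the two carbons carries one cyano group. The product is a five-membered ring of N8, C4, C9, C6 and O5. C4-C9 and O5-C6 are the new bonds, while C4-N8 and C9-C6 each drop to a single bond.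

The forecaster reasoned that the two cyano groups left partner B strongly electron-poor. It reasoned that C4 was open to attack because it bore no substituent. The forecaster concluded that these two features would keep the barrier down. The forecaster argued that a barrier kept down in this way would go with an early transition state. It reasoned that both forming bonds would still be long there. The forecaster expected the main interaction to run from the filled orbital of partner A into the empty orbital of partner B. It reasoned, mistakenly, that this filled orbital was largest on C4; in a nitrone it is largest on the oxygen. The forecaster expected C4-C9 to be the shorter of the two forming bonds at the transition state and O5-C6 the longer.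

The calculation reaches a saddle point with a single imaginary frequency of 379i cm-1, and the path runs in one stage. The optimised structure has C4-C9 measuring 2.11 Å at the transition state. The forecast of 2.20 Å for C4-C9 is 0.09 Å longer than the calculated value and counts as a hit. On the oxygen side the same structure shows O5-C6 measuring 2.03 Å. The forecast of 2.40 Å for O5-C6 is 0.37 Å longer than the calculated value. The forecast that C4-C9 would be the shorter of the two forming bonds does not hold. The product has C4-C9 measuring 1.57 Å at the product end of the path and O5-C6 measuring 1.44 Å.

Lengths alone leave open the state of the bonding at the saddle point. For that question, the charges are IAO charges and the bond orders are of Wiberg's kind, in the IAO basis, at B3LYP-D3(BJ)/def2-SVP. The new bonds show a bond order of 0.44 for C4-C9 at the transition state and a bond order of 0.40 for O5-C6. Of the bonds already present in the reactants, the structure has a bond order of 1.34 for C4-N8, a bond order of 1.33 for C9-C6 and a bond order of 1.22 for N8-O5. Measured against the whole path, C4-C9 has made 45% of its change in bond order, and O5-C6 has made 41% of its change in bond order. On average the two forming bonds stand at 43% of their change in bond order, with a synchronicity of 0.95 at the transition state. The blind forecast that the transition state would be early does not hold: this is a central transition state.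

The motion across the saddle point has its own measure: C4-C9 makes up 66% of the stretching of the two forming bonds in the imaginary mode, and O5-C6 makes up 34% of the stretching of the two forming bonds in the imaginary mode. Between the two molecules, partner A has given up 0.12 e of charge at the transition state, and partner B has taken up 0.12 e of charge at the transition state. As for the frontier orbitals, the gap from the HOMO of partner A to the LUMO of partner B at B3LYP-D3(BJ)/def2-SVP, 3.1 eV, is smaller than the gap from the HOMO of partner B to the LUMO of partner A at B3LYP-D3(BJ)/def2-SVP, 7.6 eV.

The energies remain. Unless something else is named, barriers are counted from the separated molecules and given in electronic energy, in the gas phase, at ωB97M-V/def2-TZVP//B3LYP-D3(BJ)/def2-SVP. Bending the two molecules into their saddle-point shapes has a price, and the electronic distortion energy of partner A at B3LYP-D3(BJ)/def2-SVP in the gas phase, 17.7 kcal/mol, is larger than that of partner B, 11.6 kcal/mol. Against that price stands an electronic interaction energy of -31.1 kcal/mol between the two distorted partners at the transition state at B3LYP-D3(BJ)/def2-SVP in the gas phase. For the step as a whole, the calculation arrives at a reaction energy that comes to -34.9 kcal/mol in electronic energy between the separate, relaxed molecules of the two sides at ωB97M-V/def2-TZVP//B3LYP-D3(BJ)/def2-SVP in the gas phase. The height of the pass is the last question. With the saddle point and the minima on both sides kept as optimised at B3LYP-D3(BJ)/def2-SVP, the barrier in electronic energy above the separated molecules in the gas phase comes to 4.8 kcal/mol at B3LYP-D3(BJ)/def2-TZVP, 2.0 kcal/mol at PBE0-D3(BJ)/def2-TZVP and 4.5 kcal/mol at ωB97M-V/def2-TZVP. The blind forecast of 10.0 kcal/mol for the barrier in electronic energy above the separated molecules at ωB97M-V/def2-TZVP//B3LYP-D3(BJ)/def2-SVP in the gas phase lies 5.5 kcal/mol over the calculated value.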